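`C[C:9](=[C:5](\C)N)/[C:7](C)=[N:4]/N`

What does the ring closure of this open-chain molecule change, bond by bond, and how high is its barrier? As drawn, a methyl group and an amino group sit on C5, one methyl group each on C9 and C7, and an amino group on N4: `C[C:9](=[C:5](\C)N)/[C:7](C)=[N:4]/N>>C[C:9]1=[C:7](C)[N:4](N)[C:5]1(C)N`. What is called its class here: steps of two public data sets, computed anew, whose bonds form, break and change in order between the same elements and in the same pattern as this one's. The reactant is an open chain of four reacting atoms, C5, C9, C7 and N4, with a double bond at each end of the chain and a single bond in the middle. N4 is the doubly bonded nitrogen of a hydrazone, and it carries the second nitrogen of that unit through a nitrogen-nitrogen bond. Each end of the chain thus bears an amino group, on carbon at one end and on nitrogen at the other. C5 and N4 have no bond between them in the reactant. In the step, C5-N4 forms and joins the two ends of the chain. C9-C5 drops to a single bond, C7-N4 drops to a single bond, and C7-C9 rises to a double bond. One bond forms and none breaks. No atom enters or leaves, no bond to hydrogen changes, and reactant and product are isomers. At the saddle point the reacting atoms form a ring of four atoms. The product holds a new four-membered ring of N4, C5, C9 and C7. C5 now bears its methyl and amino groups and ring bonds to N4 and C9; N4 bears its amino group and single bonds to C5 and C7; C7 and C9 each bear a methyl group and share the double bond of the ring. Electronic energies in the gas phase, barriers from the minimum at the reactant end of the path; both levels on geometries from B3LYP-D3(BJ)/def2-SVP. 42.9 kcal/mol at M06-2X/def2-TZVP, 41.0 kcal/mol at ωB97M-V/def2-TZVP: this step's barrier moves by -1.9 kcal/mol between the two. The class's own record, 261 steps computed alike: a median move of -1.6 kcal/mol, eight of ten from -2.2 kcal/mol to -1.2 kcal/mol: this step lies inside that span. What to allow for on a next step of this class computed alike: 0.6 kcal/mol around the barrier at M06-2X/def2-TZVP with the class's median added, as in eight of ten or more of these steps. For this step the sum is 41.3 kcal/mol and the barrier at ωB97M-V/def2-TZVP 41.0 kcal/mol: 0.3 kcal/mol apart, within the allowance; taken as it is, the barrier at M06-2X/def2-TZVP misses that at ωB97M-V/def2-TZVP by 1.9 kcal/mol; this step is one of the 261 steps counted.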